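In which ring of atoms do the bonds change in the reaction `C[N:9]([CH:4]=O)[C:6](=O)[OH:5]>>C[N:9]=[C:6]=O.O=[CH:4][OH:5]`?

In this step, as in every member of its class, a carbon-oxygen bond forms, a carbon-nitrogen bond breaks, a carbon-oxygen bond breaks and a carbon-nitrogen single bond becomes a double bond; the members are steps that start from one molecule, all from two public data sets and recomputed here. Membership goes by the changing bonds and by which of them share an atom, not by what else the molecule bears; the largest member has 10 non-hydrogen atoms.

What is the molecule at the start? It is a carbamic acid with a methyl group and a formyl group on its nitrogen. N9 bears the methyl group, the formyl carbon C4 and the carboxyl carbon C6. C4 carries a hydrogen and a doubly bonded oxygen. C6 carries a doubly bonded oxygen and the hydroxyl oxygen O5, which holds the acid's hydrogen.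

Which atoms make up the ring, and what happens on it? At the saddle point the reacting atoms form a ring of four: N9, C4, O5 and C6. On that ring C4-O5 forms between the formyl carbon and the hydroxyl oxygen, N9-C4 breaks, C6-O5 breaks, and N9-C6 rises to a double bond.

What comes out? Two molecules separate. One is methyl isocyanate, in which C6 now bears two double bonds, one to N9 and one to its oxygen. The other is formic acid, in which the new bond gives C4 a hydroxyl group.

The two barriers told here count from the minimum at the reactant end of the path; in this class one molecule passes through the saddle point; all at B3LYP-D3(BJ)/def2-SVP in the gas phase, the geometries and harmonic frequencies too. No vibration is ever at rest; what all of them keep at absolute zero is the zero-point energy, and its change enters the barrier. This step has an electronic barrier of 65.1 kcal/mol; with zero-point energy it stands at 62.3 kcal/mol: a correction of -2.8 kcal/mol. 134 of this class's steps give a median correction of -3.2 kcal/mol; their middle four fifths span -4.0 kcal/mol to -2.3 kcal/mol; the step told here lies inside that range. On a further step of the class take 3.2 kcal/mol off the electronic barrier and keep a margin of 0.9 kcal/mol: that held in at least four of five counted steps. Here: 65.1 kcal/mol less 3.2 kcal/mol leaves 61.9 kcal/mol, against 62.3 kcal/mol computed: 0.4 kcal/mol apart, inside the margin.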